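Bonds to make and bonds to break, each named by its atom labels, can be read straight from the drawing: `C[C:7](=[O:6])[C:10](C1CCCC1)=[C:1]=[O:5].C[C:3]#[CH:2]>>C[c:7]1[o:6][c:3](C)[cH:2][c:1](=[O:5])[c:10]1C1CCCC1`. The step drawn here, read from left to right, is a [4+2] cycloaddition of an alpha-oxoketene with an alkyne to a 4H-pyran-4-one. Two bonds form, O6-C3 and C1-C2, and no bond is drawn as breaking outright. No atom is lost between the two sides of the reaction.

The alpha-oxoketene is `C[C:7](=[O:6])[C:10](=[C:1]=[O:5])C1CCCC1`. C7 carries a methyl group and is double-bonded to O6, which makes that end of the molecule an acetyl group. A single bond joins C7 to C10. C10 carries a cyclopentyl group and is double-bonded to C1, and C1 is double-bonded to O5, which makes up the ketene end. The alkyne is `[CH:2]#[C:3]C`, plain propyne: C3 carries a methyl group, C2 carries one hydrogen, and a triple bond joins the two.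

The labels settle the pairing. O6, the acetyl oxygen, bonds to C3, the alkyne carbon with the methyl group. C1, the ketene carbon that carries O5, bonds to C2, the alkyne carbon with the hydrogen. In the ketene partner, O6-C7 drops to a single bond, C10-C1 drops to a single bond, and C7-C10 rises to a double bond. C3-C2 goes from a triple bond as drawn to a double bond.

The product is `C[c:3]1[cH:2][c:1](=[O:5])[c:10](C2CCCC2)[c:7](C)[o:6]1`. What is new in it is a six-membered ring of O6, C7, C10, C1, C2 and C3, with O6 as the ring oxygen and O5 as the carbonyl oxygen on C1.

Gas phase, electronic energies, barriers from the separated molecules; the geometries come from B3LYP-D3(BJ)/def2-SVP. This step's barrier reads 21.9 kcal/mol at B3LYP/def2-SVP and 16.3 kcal/mol at B3LYP-D3(BJ)/def2-SVP, a move by -5.6 kcal/mol. Of its class 127 steps are computed alike: for them that move has a median of -6.0 kcal/mol, and eight of ten lie between -6.9 kcal/mol and -5.2 kcal/mol: this step lies inside that span. In eight of ten or more of these steps the class's median, added to the barrier at B3LYP/def2-SVP, gave the barrier at B3LYP-D3(BJ)/def2-SVP to within 0.9 kcal/mol: on a next step of the class computed alike allow for that much. For this step too the sum came within the allowance: 15.9 kcal/mol, 0.4 kcal/mol from its barrier at B3LYP-D3(BJ)/def2-SVP; without the median added the miss is 5.6 kcal/mol; this step is itself among the 127 steps counted.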